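`O[CH-:3][NH+:9]=[C:4]1CC1.C[CH3:1]`

C3-C1 forms, C4-H1 forms and C1-H1 breaks in this reaction: `O[CH-:3][NH+:9]=[C:4]1CC1.C[CH3:1]>>C[CH2:1][CH:3](O)[NH:9][CH:4]1CC1`. A class here gathers steps in which the same bonds change; in this step a carbon-carbon bond forms, a carbon-hydrogen bond forms, a carbon-hydrogen bond breaks and a carbon-nitrogen double bond becomes a single bond; its fellow members are steps that start from two molecules, from a public data set, recomputed here. Of a structure only the changing bonds, and which of them have an atom in common, decide on membership; 10 non-hydrogen atoms is the largest member's size.

One partner, `O[CH-:3][NH+:9]=[C:4]1CC1`, has a short chain running from C3 through N9 to C4. C3 carries a hydroxyl group and one hydrogen and has a formal negative charge. N9 carries one hydrogen and a formal positive charge, and it is double-bonded to C4. C4 belongs to a three-membered ring, with two methylene carbons as its ring neighbours, and has no hydrogen on it. The other partner, `C[CH3:1]`, is ethane: C1 is one of its two methyl carbons, and H1 is one of the three hydrogens on C1. In this step H1 leaves C1 for C4, and C1 binds to C3, the carbon with the negative charge. The product, `C[CH2:1][CH:3](O)[NH:9][CH:4]1CC1`, carries no formal charges: the new C3-C1 bond puts an ethyl group on C3 next to its hydroxyl group, the new C4-H1 bond gives the ring carbon C4 a hydrogen, and N9 is now a neutral amine nitrogen with single bonds to C3 and C4.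

On geometries from B3LYP-D3(BJ)/def2-SVP throughout: electronic energies in the gas phase, with barriers from the separated molecules. The barrier of this step: 25.1 kcal/mol at B3LYP/def2-SVP; 19.4 kcal/mol at B3LYP-D3(BJ)/def2-SVP; the move, -5.7 kcal/mol. Over 78 steps of the class, computed alike, that change has a median of -5.6 kcal/mol; its middle eight tenths run from -7.5 kcal/mol to -4.2 kcal/mol: this step lies inside that span. For a next step of this class computed alike, add the class's median to its barrier at B3LYP/def2-SVP and allow 1.9 kcal/mol either way for the barrier at B3LYP-D3(BJ)/def2-SVP: of the steps counted, eight of ten or more bear that out. If nothing is added, this step's barrier at B3LYP/def2-SVP is 5.7 kcal/mol off the one at B3LYP-D3(BJ)/def2-SVP; the class's median added gives a sum of 19.5 kcal/mol, 0.1 kcal/mol away: within the allowance. The 78 steps counted include this step.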